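Bonds to make and break in this step, labels as in `N[c:6]1[c:4](O)[cH:8][cH:9][nH:2]1>>N[C:6]12[C:4](O)=[CH:8][CH:9]1[NH:2]2`: C6-C9 is the one bond to make, and no bond breaks outright. By its class are meant the steps of two public data sets, computed anew, that share its pattern of bonds formed, broken and changed in order between the same elements.

The reactant is a pyrrole, and its five ring atoms run N2, C6, C4, C8, C9 and back to N2. N2 carries a hydrogen. C6 carries the amino group, C4 carries the hydroxy group, and C8 and C9 carry one hydrogen each. Written with localised double bonds, the ring has C6-C4 and C9-C8 as its two double bonds. C6 and C9 are the two carbons attached to N2, and they have no direct bond in the reactant. At C6, the amino group is the one substituent outside the ring; at C9, it is a hydrogen.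

The step is a rearrangement within one molecule: one species in, one species out, and the same atoms on both sides. No hydrogen changes its atom. C6-C9 forms across the ring. C6-C4 drops to a single bond, C9-C8 drops to a single bond, and C4-C8 rises to a double bond.

The product is bicyclic, and C6-C9 is the edge shared by its two new rings: a three-membered ring of C6, C9 and N2, and a four-membered ring of C6, C4, C8 and C9. C6 now bears the amino group, N2, C4 and C9, with no hydrogen on it. C9 keeps its hydrogen. The hydroxy group now stands on a carbon of the new C4-C8 double bond.

Counted from the minimum at the reactant end of the path: electronic energies, gas phase, geometries from B3LYP-D3(BJ)/def2-SVP throughout. This step's barrier is 94.3 kcal/mol at M06-2X/def2-TZVP and 92.8 kcal/mol at ωB97M-V/def2-TZVP: it moves by -1.5 kcal/mol. The class's own record, 60 steps computed alike: a median move of -1.2 kcal/mol, eight of ten from -1.9 kcal/mol to -0.7 kcal/mol: this step lies inside that span. Add the class's median to a barrier at M06-2X/def2-TZVP: in eight of ten or more of these steps the sum lay within 0.7 kcal/mol of the barrier at ωB97M-V/def2-TZVP; on a next step of the class allow for as much. This step's own sum, 93.1 kcal/mol, misses its barrier at ωB97M-V/def2-TZVP by 0.3 kcal/mol: within the allowance; with nothing added the two barriers lie 1.5 kcal/mol apart; this step is one of the 60 steps counted.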